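`O=c1o[cH:2][cH:4][cH:3][cH:7]1.c1ccc([CH:9]=[CH2:1])nc1`

What does one group on C9 do to the addition of an alkene across the ring of `O=c1cccco1`?

Two reactions share that ring. With the 2-pyridyl group on the alkene, the reaction is `O=c1o[cH:2][cH:4][cH:3][cH:7]1.c1ccc([CH:9]=[CH2:1])nc1>>O=C1O[C@H:2]2[CH:4]=[CH:3][C@@H:7]1[CH2:1][C@H:9]2c1ccccn1`; with the cyclopropyl group, it is `O=c1o[cH:2][cH:4][cH:3][cH:7]1.C1CC1[CH:9]=[CH2:1]>>O=C1O[C@H:2]2[CH:4]=[CH:3][C@@H:7]1[CH2:1][C@H:9]2C1CC1`. The two drawings differ in that group alone. The 2-pyridyl group joins C9 through the ring carbon next to the nitrogen, and the cyclopropyl group joins it through a carbon of a three-membered ring.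

In both reactions the methylene end C1 bonds to C7, the ring carbon next to the carbonyl carbon, and C9 bonds to C2, the ring carbon attached to the ring oxygen. So C7-C1 forms and C2-C9 forms, while C1-C9, C2-C4 and C3-C7 drop to single bonds and C3-C4 rises to a double bond. In the products the carbonyl carbon and the ring oxygen bridge C2 and C7. The varied group stands on C9 itself, an atom that gains a bond, and next to C1, the atom that gains the other new bond.

Two questions are open. How high is the barrier for each member? And how far has each new bond come at the transition state, with the group sitting on one end of C2-C9?

Energies are given in electronic energy at ωB97M-V/def2-TZVP//B3LYP-D3(BJ)/def2-SVP in the gas phase, unless something else is named, and a barrier is counted from the separated molecules. For the exchange of the group on C9, from the cyclopropyl member to the 2-pyridyl member the barrier in electronic energy above the separated molecules at ωB97M-V/def2-TZVP//B3LYP-D3(BJ)/def2-SVP in the gas phase goes down by 2.8 kcal/mol, from 21.5 kcal/mol to 18.7 kcal/mol.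

The transition states come next. By bond order is meant the Wiberg bond order in the IAO basis, by charge the IAO charge, at B3LYP-D3(BJ)/def2-SVP. The bond to look at is C2-C9, which ends on the atom carrying the group, and then C7-C1. In the optimised structure, at the transition state of the cyclopropyl member, C7-C1 and C2-C9 are about equally far along. Set side by side, the two members are about the same in the share of its change in bond order that C7-C1 has made, the share of its change in bond order that C2-C9 has made, the charge on C7, the charge on C2, the charge on C1 and the charge on C9, all at the transition state.

Where does each step end? The reaction energy in electronic energy between the separate, relaxed molecules of the two sides at ωB97M-V/def2-TZVP//B3LYP-D3(BJ)/def2-SVP in the gas phase for the 2-pyridyl member, -29.4 kcal/mol, is higher than that for the cyclopropyl member, -30.5 kcal/mol.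

One further comparison of the barriers remains. The barrier in electronic energy above the separated molecules at B3LYP-D3(BJ)/def2-SVP in the gas phase for the 2-pyridyl member, 14.7 kcal/mol, is lower than that for the cyclopropyl member, 17.6 kcal/mol.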